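`C[CH2:4][C:8](=O)[N:2](O)[CH:3]=[O:6]`

A: Take the bonds by label. C4-H3 forms. C3-H3 breaks, C4-C8 breaks and N2-C3 breaks. The starting molecule is `C[CH2:4][C:8](=O)[N:2](O)[CH:3]=[O:6]`, and it ends as three fragments: `[O+:6]#[C-:3]`, `C[CH3:4]` and `O=[C:8]=[N:2]O`.

B: Walk me through the connectivity.

A: N2 carries a hydroxyl group and two acyl groups. One acyl carbon is C8, which holds the ethyl group through C4. The other is the formyl carbon C3, which holds H3 and O6. H3 passes from C3 to C4, and the ethyl group departs as ethane. C3 keeps only O6 and leaves as carbon monoxide. In the drawn structures C3-O6 rises to a triple bond and N2-C8 rises to a double bond.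

B: And the shape at the saddle point?

A: Five of the six named atoms form a ring there: N2, C3, H3, C4 and C8. O6 stands outside that ring, and C3-O6 is the changing bond outside it.

B: Where were the structures optimised?

A: The saddle point and the minima on both sides were optimised at B3LYP-D3(BJ)/def2-SVP in the gas phase. Every other level is a single point on those structures.

B: Then the open questions. How high is the barrier for three bonds breaking in one step? What does each of the other levels give for it? How far does each stand from the value at the geometry's own level?

A: The convention comes ahead of any energy: unless something else is named, an energy here is an electronic energy at B3LYP-D3(BJ)/def2-SVP in the gas phase, and a barrier is counted from the minimum at the reactant end of the path.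

B: The barriers, then, level by level.

A: For this saddle point, with the saddle point and the minima on both sides kept as optimised at B3LYP-D3(BJ)/def2-SVP, the barrier in electronic energy above the minimum at the reactant end of the path in the gas phase comes to 94.2 kcal/mol at B3LYP-D3(BJ)/def2-SVP, 94.1 kcal/mol at B3LYP/def2-SVP, 99.6 kcal/mol at M06-2X/def2-TZVP and 99.0 kcal/mol at ωB97M-V/def2-TZVP.

B: What about the reaction energies?

A: At the geometry's own level the calculation finds a reaction energy of 36.4 kcal/mol in electronic energy between the minima at the two ends of the path at B3LYP-D3(BJ)/def2-SVP in the gas phase. The single point beside it has a reaction energy of 33.6 kcal/mol in electronic energy between the minima at the two ends of the path at B3LYP/def2-SVP//B3LYP-D3(BJ)/def2-SVP in the gas phase. Next comes a reaction energy of 33.4 kcal/mol in electronic energy between the minima at the two ends of the path at M06-2X/def2-TZVP//B3LYP-D3(BJ)/def2-SVP in the gas phase. The remaining level yields a reaction energy of 31.6 kcal/mol in electronic energy between the minima at the two ends of the path at ωB97M-V/def2-TZVP//B3LYP-D3(BJ)/def2-SVP in the gas phase.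

B: Now the shifts of the barrier, in the same order of levels.

A: Going from B3LYP-D3(BJ)/def2-SVP to B3LYP/def2-SVP//B3LYP-D3(BJ)/def2-SVP, in electronic energy in the gas phase, moves the barrier, counted from the minimum at the reactant end of the path, by 0.1 kcal/mol, which counts as about the same.

B: And the next level?

A: Going from B3LYP-D3(BJ)/def2-SVP to M06-2X/def2-TZVP//B3LYP-D3(BJ)/def2-SVP, in electronic energy in the gas phase, raises the barrier, counted from the minimum at the reactant end of the path, by 5.4 kcal/mol.

B: And the remaining one?

A: Going from B3LYP-D3(BJ)/def2-SVP to ωB97M-V/def2-TZVP//B3LYP-D3(BJ)/def2-SVP, in electronic energy in the gas phase, raises the barrier, counted from the minimum at the reactant end of the path, by 4.8 kcal/mol.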